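`C[S@@:7]([CH2:5][C:8](c1ccncc1)=[CH2:3])=[O:6]>>C[S:7][O:6][CH2:3][C:8](c1ccncc1)=[CH2:5]`

`C[S@:7]([CH2:5][C:8](C=O)=[CH2:3])=[O:6]>>C[S:7][O:6][CH2:3][C:8](C=O)=[CH2:5]`

As drawn, from left to right, either reaction is a [2,3]-sigmatropic rearrangement of an allylic sulfoxide or selenoxide (the Mislow-Evans type).

The 4-pyridyl member and the formyl member share one reacting core. Each starting molecule is a methyl sulfoxide: S7 carries a methyl group, O6 and the methylene carbon C5. C5 is joined to C8, and C8 is double-bonded to the terminal methylene carbon C3, giving an allyl chain on sulfur. The same bonds change in both reactions. C3-O6 forms, and C5-S7 breaks. C3-C8 drops to a single bond, C8-C5 rises to a double bond, and S7-O6 drops to a single bond. The methyl group on S7 takes no part in these changes as drawn.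

The one difference is the group on C8. In the 4-pyridyl member it is a pyridine ring, attached through the ring carbon opposite the nitrogen. In the formyl member it is an aldehyde group, attached through its carbonyl carbon. C8 gains no neighbour and loses none, and it stands next to both ends of the chain: C3, which takes on O6, and C5, which parts from S7. Each product is an open-chain sulfenate ester: S7 keeps its methyl group and is bonded to O6, O6 to C3, and C3 to C8. C5 is now a terminal methylene carbon double-bonded to C8, and each member's group stays on C8.

Both kinds of energy rest on the geometries computed at B3LYP-D3(BJ)/def2-SVP, and the harmonic frequencies are computed there too; every barrier below is computed at B3LYP-D3(BJ)/def2-SVP in the gas phase; at 1.0 kcal/mol or less a gap counts as too close to call; either member's barrier starts from the reactant at its lowest located minimum; the free energies are for 298.15 K, each molecule taken as an ideal gas at 1 atm. The 4-pyridyl member's barrier stands at 11.9 kcal/mol and the formyl member's at 13.2 kcal/mol in electronic energy, a gap of 1.3 kcal/mol with the 4-pyridyl member as the lower. For the 4-pyridyl member the barrier in free energy is 11.8 kcal/mol, for the formyl member it is 12.9 kcal/mol; the 4-pyridyl member's is the lower by 1.1 kcal/mol. With the change of the kind of energy the 4-pyridyl member's barrier moves by -0.1 kcal/mol and the formyl member's by -0.3 kcal/mol; the gap between the two, counted as the formyl member's barrier less the 4-pyridyl member's, changes from +1.3 kcal/mol to +1.1 kcal/mol, by 0.2 kcal/mol. For the 156 pairs counted in this class, which 125 reactions make up, the same change of the kind of energy moves a barrier by 0.3 kcal/mol in the median and a pair's gap by 0.4 kcal/mol, sizes without sign; eight of ten gaps move by 0.9 kcal/mol or less; where the gap is called in electronic energy, in 86 pairs, the order holds in free energy in 76, turns in none and is too close to call in 10; this pair is among those counted. When a further pair of the class is taken up, take the gap in electronic energy as the estimate of the gap in free energy, usually to within 0.9 kcal/mol; a barrier by itself moves by 0.3 kcal/mol in the median, no further than a gap (0.4 kcal/mol); these numbers leave aside how near the harmonic treatment comes to the truth. With 0.2 kcal/mol, the move of this pair's gap lies within the allowance of 0.9 kcal/mol; and the order stands: the lower barrier is the 4-pyridyl member's in electronic energy and in free energy.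

How often such an estimate holds was counted on some computed cases of the class; for further cases it may hold less often.

A basis as small as def2-SVP describes oxidised sulfur poorly. Outside that comparison, on the same geometries, the more reliable ωB97M-V/def2-TZVP gives electronic barriers of 24.3 kcal/mol for the 4-pyridyl member and 24.2 kcal/mol for the formyl member. By those values the two barriers are too close to rank. In free energy, by the same corrections as above, they become 24.2 kcal/mol for the 4-pyridyl member and 23.9 kcal/mol for the formyl member, so there the two barriers are too close to rank.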